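`O=C(C(F)(F)F)[C:9]1=[CH:8][CH2:1][CH2:3]1>>O=C(C(F)(F)F)[C:9]([CH:8]=[CH2:1])=[CH2:3]`

`CN(C)c1ccc([C:9]2=[CH:8][CH2:1][CH2:3]2)cc1>>CN(C)c1ccc([C:9]([CH:8]=[CH2:1])=[CH2:3])cc1`

As drawn, from left to right, either reaction is an electrocyclic ring opening of a cyclobutene.

What stays the same is the ring: in the trifluoroacetyl member and in the 4-(dimethylamino)phenyl member alike, the starting molecule is a four-membered carbon ring made of C9, C8, C1 and C3, with a double bond between C9 and C8. C1 and C3 are the two methylene carbons of the ring, C8 carries one hydrogen, and C9 carries the group that is changed. The bond changes are also shared by both members. C1-C3 breaks and the ring opens. No new bond forms between atoms that were apart. C1-C8 rises to a double bond, C9-C3 rises to a double bond, and C8-C9 drops to a single bond. The one change between the members is the group on C9. In the trifluoroacetyl member, C9 is bonded to a ketone carbonyl carbon that carries a trifluoromethyl group. In the 4-(dimethylamino)phenyl member, C9 is bonded to a benzene ring with a dimethylamino group at the para position. Either way, the group stands on an atom next to C3, one end of the bond that breaks. Each product is an open-chain diene with methylene ends at C1 and C3, and the group stays on C9, an inner carbon of the diene.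

For either member a barrier is the height above the reactant at its lowest located minimum; both kinds of energy rest on the geometries computed at B3LYP-D3(BJ)/def2-SVP, and the harmonic frequencies are computed there too; every barrier below is computed at B3LYP-D3(BJ)/def2-SVP in the gas phase; which barrier is the lower is said only for gaps over 1.0 kcal/mol; zero-point-corrected means that the zero-point energy of the harmonic vibrations is added to the electronic energy. For the trifluoroacetyl member the barrier in electronic energy is 34.1 kcal/mol, for the 4-(dimethylamino)phenyl member it is 35.5 kcal/mol, a gap of 1.4 kcal/mol with the trifluoroacetyl member as the lower. In the zero-point-corrected energy the calculation gives 32.4 kcal/mol for the trifluoroacetyl member and 33.7 kcal/mol for the 4-(dimethylamino)phenyl member; between the two lies a gap of 1.3 kcal/mol, the trifluoroacetyl member being the lower. From electronic energy to the zero-point-corrected energy the trifluoroacetyl member's barrier moves by -1.7 kcal/mol and the 4-(dimethylamino)phenyl member's by -1.8 kcal/mol; the gap between the two, counted as the 4-(dimethylamino)phenyl member's barrier less the trifluoroacetyl member's, changes from +1.4 kcal/mol to +1.3 kcal/mol, by 0.1 kcal/mol. Over 177 counted pairs, made of 120 reactions of this class, 1.8 kcal/mol is the median size of a barrier's move and 0.1 kcal/mol that of a gap's; eight of ten gaps move by 0.3 kcal/mol or less; where the gap is called in electronic energy, in 110 pairs, the order holds in the zero-point-corrected energy in 109, turns in none and is too close to call in 1; this pair is one of those counted. Turning to a further pair of the class, the gap in the zero-point-corrected energy is estimated as the gap in electronic energy, plus or minus 0.3 kcal/mol in eight cases of ten; the barriers themselves move at least twice as far: 1.8 kcal/mol in the median against 0.1 kcal/mol; the 0.3 kcal/mol comes from the spread of the gaps' moves and says nothing of the error of the harmonic treatment. For this pair the gap's move is 0.1 kcal/mol: within the 0.3 kcal/mol that covers eight cases of ten; and the order stands: the lower barrier is the trifluoroacetyl member's in electronic energy and in the zero-point-corrected energy.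

How often such an estimate holds was counted on some computed cases of the class; for further cases it may hold less often.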